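`FC(F)[C+]([CH:5]=[CH2:9])[CH:7]=[CH2:8]>>FC(F)C1=[CH:7][CH2:8][CH2:9][CH+:5]1`

`CC(C)(C)[C+]([CH:5]=[CH2:9])[CH:7]=[CH2:8]>>CC(C)(C)C1=[CH:7][CH2:8][CH2:9][CH+:5]1`

Read from left to right, both reactions drawn here are of one class: each is a 4 pi electrocyclic ring closure of a pentadienyl cation.

Common to the difluoromethyl member and the tert-butyl member is an open cation built on a chain of five carbons: C9, C5, an unlabelled central carbon, C7 and C8. The central carbon bears the formal positive charge and has a vinyl arm on each side, with double bonds C5-C9 and C7-C8. In both reactions the chain ends join: C9-C8 forms and closes a five-membered ring. No bond breaks. C9-C5 drops to a single bond, and C7-C8 drops to a single bond. The one group that is changed is the substituent on the central carbon: a difluoromethyl group in the difluoromethyl member, a tert-butyl group in the tert-butyl member. That carbon gains no bond to another atom and loses none, and it stands two bonds from C8 and from C9. Each product is a cyclic cation: the carbon bearing the group is double-bonded to C7, and the formal positive charge stands on C5.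

Every barrier below is an electronic energy at B3LYP-D3(BJ)/def2-SVP; both media use one set of geometries, optimised in the gas phase; gaps of 1.0 kcal/mol or less are left uncalled; for either member a barrier is the height above the reactant at its lowest located minimum. The difluoromethyl member's barrier stands at 6.1 kcal/mol and the tert-butyl member's at 7.8 kcal/mol in the gas phase: the difluoromethyl member has the lower barrier, by 1.7 kcal/mol. In a conductor-like polarizable continuum model of toluene the calculation gives 4.5 kcal/mol for the difluoromethyl member and 6.6 kcal/mol for the tert-butyl member; the difluoromethyl member's is the lower by 2.1 kcal/mol. From the gas phase to the conductor-like model of toluene the difluoromethyl member's barrier moves by -1.6 kcal/mol and the tert-butyl member's by -1.2 kcal/mol; the gap between the two, counted as the tert-butyl member's barrier less the difluoromethyl member's, changes from +1.7 kcal/mol to +2.1 kcal/mol, by 0.4 kcal/mol. With 44 pairs of 31 reactions of this class counted, a barrier's move has a median size of 1.4 kcal/mol, a gap's move one of 0.7 kcal/mol, and eight of ten gaps move by no more than 1.1 kcal/mol; where the gap is called in the gas phase, in 39 pairs, the order holds in the conductor-like model of toluene in 37, turns in none and is too close to call in 2; the count takes in this pair too. As for a further pair of this class, take the gap in the gas phase as the estimate of the gap in the conductor-like model of toluene, usually to within 1.1 kcal/mol; a barrier by itself moves by 1.4 kcal/mol in the median, at least twice as far as a gap (0.7 kcal/mol); these numbers leave aside how near the continuum model comes to the truth. The gap of this pair moves by 0.4 kcal/mol, which lies within the 1.1 kcal/mol that covers eight cases of ten; the order of the two holds, with the difluoromethyl member the lower in the gas phase as in the conductor-like model of toluene.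

How often such an estimate holds was counted on some computed cases of the class; for further cases it may hold less often.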